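The question: for the step `c1ccc([C:3]2=[CH:2][C:8](=[O:9])[C:10](=[O:6])[O:1]2)cc1>>c1ccc([C:3]([CH:2]=[C:8]=[O:9])=[O:1])cc1.[C-:10]#[O+:6]`, how far along its path does the saddle point lie, how does that go with the reaction energy, and does this step go with its class?

Two bonds have to break, O1-C10 and C10-C8, and none is drawn as forming. As drawn, from left to right, this step is a loss of carbon monoxide from a furan-2,3-dione to an alpha-oxoketene.

The reactant `[O:9]=[C:8]1[CH:2]=[C:3](c2ccccc2)[O:1][C:10]1=[O:6]` holds a five-membered ring of O1, C3, C2, C8 and C10. Going round it, O1 is bonded to C3, C3 carries a double bond to C2, C2 is bonded to C8, C8 is bonded to C10, and C10 closes the ring at O1. Two carbonyl groups stand side by side in this ring: C8 bears O9, C10 bears O6, and the two carbonyl carbons are bonded to each other. C3 bears the phenyl group and stands next to the ring oxygen O1. C2 bears one hydrogen and no other group. O1 bears no group at all and is bonded to two ring carbons.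

One molecule goes in and two come out. The open-chain product `[O:9]=[C:8]=[CH:2][C:3](=[O:1])c1ccccc1` keeps the phenyl group on C3, and C3 is now a ketone carbon, double-bonded to O1 and single-bonded to C2. C2 still bears its hydrogen and is double-bonded to C8, and C8 is double-bonded to O9, which gives the ketene end of the chain. The second product `[C-:10]#[O+:6]` is carbon monoxide, built from C10 and O6, drawn with a formal negative charge on C10 and a formal positive charge on O6.

Read from the drawn structures, the remaining changes are these. O1-C3 rises to a double bond. C2-C3 drops to a single bond. C8-C2 rises to a double bond. C10-O6 rises to a triple bond. O9 remains on C8 on both sides of the arrow, and the ring is opened in the same step. Both bonds that break end at C10, the carbon that leaves with O6.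

A bond's progress is the share made of its change in Wiberg bond order from end to end of the path; the energies, electronic, in the gas phase, at B3LYP-D3(BJ)/def2-SVP, count from the minimum at the reactant end of the path. 28.5 kcal/mol up to the saddle point, +19.3 kcal/mol from end to end of the path. The saddle point in numbers: O1-C10 2.07 Å (bond order 0.25) and C10-C8 2.08 Å (bond order 0.35). On the mean the two breaking bonds have come 67% of their way at the saddle point; the 158 steps of its class computed alike show a median of 69%, eight of ten between 65% and 74%: this step lies inside that span. Halved at the median of their reaction energies, +18.8 kcal/mol, these steps show a median of 67% at the saddle points of the less uphill half and of 72% in the other half: in this class the bonds have come less far at the saddle points of the less uphill steps; this step is of the more uphill half. Three classes, computed alike and ordered by their median reaction energies, each with that median and, behind it, the median of how far the bonds have come at its saddle points: a 1,3-dipolar cycloaddition of a nitrile oxide to an alkene, 1,461 steps: -34.6 kcal/mol, 26%; a 1,3-dipolar cycloaddition of a sulfine (a thiocarbonyl oxide) to an alkene, 299 steps: -30.6 kcal/mol, 37%; this step's class, 158 steps: +18.8 kcal/mol, 69%. In 78 of every 100 steps of this step's class the bond that stands in O1-C10's place is further along at the saddle point than the one in C10-C8's, in 0 the other way round; in 22 the two are level or no call can be made; in this step O1-C10 is the further along. In this step's class the bonds have come within 5 points of the class's median in eight of ten or more of the steps: so much to allow for on a next step of the class; less far the less uphill that next step is. At the more reliable ωB97M-V/def2-TZVP the median reaction energy for the 1,3-dipolar cycloaddition of a nitrile oxide to an alkene would be about -45 kcal/mol in place of -34.6 kcal/mol. At ωB97M-V/def2-TZVP the median reaction energy for the 1,3-dipolar cycloaddition of a sulfine to an alkene would be about -27 kcal/mol in place of -30.6 kcal/mol.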